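Take `C[CH:2]([NH:6][O:9][CH:3]=O)[CH:4](C)C>>C/[CH:2]=[NH+:6]/[O-:9].C[CH:4](C)[CH:3]=O`. C4-C3 has to form, while C2-C4 and C3-O9 have to break, and C2-N6 rises to a double bond. Read from the drawing, C4 with its two methyl groups leaves C2 and ends up on the carbonyl carbon C3, and the remaining fragment carries a positive charge on N6 and a negative charge on O9. At the saddle point the reacting atoms form a ring of five atoms.

What has to be known before a height can be named for this step? A level, to begin with: a barrier is always a barrier at some level. The saddle point and the minima on both sides were optimised at B3LYP-D3(BJ)/def2-SVP, in the gas phase, and every other level here is a single point on those geometries. Barriers are counted from the minimum at the reactant end of the path; unless something else is named they are given in electronic energy, in the gas phase, at B3LYP-D3(BJ)/def2-SVP.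

Three things are open. How high is the saddle point at the geometry's own level? What reaction energy goes with it? And how far do those numbers differ on other levels?

The calculation finds a barrier of 85.5 kcal/mol in electronic energy above the minimum at the reactant end of the path at B3LYP-D3(BJ)/def2-SVP in the gas phase. The step as a whole comes with a 19.0 kcal/mol reaction energy in electronic energy between the minima at the two ends of the path at B3LYP-D3(BJ)/def2-SVP in the gas phase. What does the dispersion term do to that barrier? At B3LYP-D3(BJ)/def2-SVP, in electronic energy, the D3(BJ) dispersion term lowers the barrier, counted from the minimum at the reactant end of the path, by 1.3 kcal/mol.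

The next level to ask about leaves that term out, and its basis set stays the same. A single point on the saddle point and the minima gives a barrier of 86.9 kcal/mol in electronic energy above the minimum at the reactant end of the path at B3LYP/def2-SVP//B3LYP-D3(BJ)/def2-SVP in the gas phase. The step as a whole then comes with a 16.9 kcal/mol reaction energy in electronic energy between the minima at the two ends of the path at B3LYP/def2-SVP//B3LYP-D3(BJ)/def2-SVP in the gas phase.

Two further levels remain, and each differs from the geometry's own in both functional and basis set. Take M06-2X/def2-TZVP: how high is the saddle point there? On those geometries the answer is a barrier of 91.5 kcal/mol in electronic energy above the minimum at the reactant end of the path at M06-2X/def2-TZVP//B3LYP-D3(BJ)/def2-SVP in the gas phase. For the step as a whole it has a 24.4 kcal/mol reaction energy in electronic energy between the minima at the two ends of the path at M06-2X/def2-TZVP//B3LYP-D3(BJ)/def2-SVP in the gas phase. What is the shift against the geometry's own level? Going from B3LYP-D3(BJ)/def2-SVP to M06-2X/def2-TZVP//B3LYP-D3(BJ)/def2-SVP, in electronic energy in the gas phase, raises the barrier, counted from the minimum at the reactant end of the path, by 6.0 kcal/mol.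

The same questions go to the last of the four. On the same geometries the calculation arrives at a barrier of 92.3 kcal/mol in electronic energy above the minimum at the reactant end of the path at ωB97M-V/def2-TZVP//B3LYP-D3(BJ)/def2-SVP in the gas phase. For the step as a whole it has a 24.1 kcal/mol reaction energy in electronic energy between the minima at the two ends of the path at ωB97M-V/def2-TZVP//B3LYP-D3(BJ)/def2-SVP in the gas phase. And the shift? Going from B3LYP-D3(BJ)/def2-SVP to ωB97M-V/def2-TZVP//B3LYP-D3(BJ)/def2-SVP, in electronic energy in the gas phase, raises the barrier, counted from the minimum at the reactant end of the path, by 6.7 kcal/mol.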